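`c1ccc([C:2]([O:6][CH2:7][CH:5]=[CH2:3])=[S:9])cc1>>c1ccc([C:2](=[O:6])[S:9][CH2:3][CH:5]=[CH2:7])cc1`

`CC(C)[C:2]([O:6][CH2:7][CH:5]=[CH2:3])=[S:9]>>CC(C)[C:2](=[O:6])[S:9][CH2:3][CH:5]=[CH2:7]`

The two reactions shown share their class: either one, taken from left to right as drawn, is a [3,3] rearrangement of an O-allylic thiono compound to the S-allylic thiolo compound, drawn as one step.

The single change between the two structures is the group on C2: a phenyl ring in the phenyl member, an isopropyl group in the isopropyl member. On the left-hand side of each reaction stands a thiocarbonyl compound, with S9 doubly bonded to C2 and with O6 bearing a three-carbon allyl chain through C7. On the right-hand side stands its isomer, a carbonyl compound, in which S9 bears that chain through its other end, C3. For both members, the right-hand side has the new bond S9-C3, and O6-C7 is lost. Four further bonds change as drawn: C2-O6 rises to a double bond, S9-C2 drops to a single bond, C7-C5 rises to a double bond, and C5-C3 drops to a single bond. On each side of each reaction, the varied group sits directly on C2, which is one of the atoms whose bonds change. That atom is bonded to both O6 and S9, the two atoms that bear the chain on one side or the other.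

The four reaction energies are electronic energies, computed at B3LYP-D3(BJ)/def2-SVP; the four numbers rest on the structures optimised in the gas phase; reaction energies are ranked with their signs, the more negative being the lower, and not ranked at 1.0 kcal/mol or less apart; for both members the reaction energy is taken between the reactant and the product, each at its lowest located minimum, right-hand side less left-hand side.

In the gas phase the phenyl member shows a reaction energy of -10.9 kcal/mol, the isopropyl member one of -12.3 kcal/mol: a difference of 1.4 kcal/mol, and the isopropyl member lies lower.

Taken in a conductor-like polarizable continuum model of acetonitrile, the reaction energy is -11.2 kcal/mol in the phenyl member's case and -12.3 kcal/mol in the isopropyl member's, so that the isopropyl member lies 1.1 kcal/mol lower.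

On paper, the isopropyl member's reaction forwards and the phenyl member's backwards add up to an exchange, whose energy is the isopropyl member's reaction energy less the phenyl member's.

The phenyl member's reaction energy shifts by -0.3 kcal/mol between the gas phase and the conductor-like model of acetonitrile; the isopropyl member's shifts by 0.0 kcal/mol; the difference reads -1.4 kcal/mol in the gas phase and -1.1 kcal/mol in the conductor-like model of acetonitrile and so changes by 0.3 kcal/mol.

In this class, where 143 pairs of 121 reactions are counted, 0.3 kcal/mol is the median size of a difference's change, 0.4 kcal/mol that of a reaction energy's shift; in eight pairs out of ten the change is 0.6 kcal/mol or less; a lower member can be named in the gas phase in 64 pairs: in the conductor-like model of acetonitrile the same member is lower in 52, the other in none, and the call is too close in 12; this pair was itself counted.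

For a pair of the class that was not counted, take the difference as it stands in the gas phase and use that value in the conductor-like model of acetonitrile: eight pairs out of ten stay within 0.6 kcal/mol; the lower member stays the lower in 52 of 64 pairs that can be ranked; the 0.3 kcal/mol of a difference compares with 0.4 kcal/mol for a reaction energy on its own: larger, though not double; the 0.6 kcal/mol reflects how the differences scatter, not how accurate the continuum model is.

For this pair the rule is off by 0.3 kcal/mol, a miss within the 0.6 kcal/mol that covers eight pairs in ten; the ranking is the same both times: the isopropyl member lies lower in the gas phase and in the conductor-like model of acetonitrile.

How often such an estimate holds was counted on some computed cases of the class; for further cases it may hold less often.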